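I begin with the groups that sit beside each moving bond, and I take the first drawing. `CCNC(=O)c1[nH]c2c(=O)n(C)[cH:8][c:4](-[c:6]3[c:5](-[n:3]4c5ccccc5c[cH:11]4)ccc(S(=O)(=O)CC)[cH:10]3)[c:7]2[cH:9]1` The bond C4-C6 joins a fused ring system to a benzene ring. Next to the axis of molecule A, C8 bears a hydrogen, C7 belongs to a fused ring, C10 bears a hydrogen and C5 bears an aryl ring. I walk the rings. C4 lies in a pyridone ring, and C8 is bonded to its nitrogen, which carries a methyl group. C7 is a fusion carbon shared with a pyrrole ring, and that pyrrole holds an ethyl amide at its far end. On the benzene ring, the group on C5 is an indole, attached through its nitrogen, N3. An ethylsulfonyl group sits opposite C5.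

Now the second drawing. `O=c1c[cH:18][n:15](-[c:13]2[cH:12]cc([N+](=O)[O-])c[c:19]2C(F)(F)F)[c:16]2[cH:14]cn(Cc3ccc(Cl)cc3)c(=O)c12` The bond N15-C13 joins a ring nitrogen to a benzene carbon. Around N15-C13 of molecule B, C18 bears a hydrogen, C16 belongs to a fused ring, C12 bears a hydrogen and C19 bears a trifluoromethyl group. Both rings of this fused system carry a carbonyl group. The far ring nitrogen holds a chlorobenzyl group. A nitro group sits opposite C13.

Each shows a rotation about the bond between two aromatic rings, by way of the flat form. I compare the two axes. Each joins a fused system to a benzene ring, and each benzene ring has one flank substituted. The axis atoms differ: carbon to carbon in molecule A, nitrogen to carbon in molecule B. The substituted flank differs too: an indole against a trifluoromethyl group. They differ far from the moving part too, and the numbers hold all of it.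

Before any energy, I fix my terms. Read each energy as a gas-phase electronic energy and each barrier as the height above the first minimum. The neural network potential OrbMol v2 stands in for ωB97M-V/def2-TZVPD throughout; each barrier comes from one starting conformer only. One saddle point was located for each; other ways were not computed.

I follow molecule A first. The twist about C4-C6 of molecule A moves from about 45° through 1° at the saddle point to about 45°. The torsion angle C7-C4-C6-C5 of molecule A is -179° at the saddle point. I locate the hydrogens that meet. H9 sits on the pyrrole carbon bonded to C7, and H10 sits on C10. H8 sits on C8, facing the indole nitrogen. In the flat form of molecule A C7 lines up with C10, and C8 with C5. The nearest approach on that side of molecule A is H9···H10 at 1.68 Å. H8···N3 of molecule A at 2.13 Å is the closest contact on its side at the saddle point. C4-C6 of molecule A reads 1.49 Å at the saddle point, against 1.48 Å at the start and 1.48 Å at the end. The motion takes a turn about C5-N3 of molecule A with it. I read off a barrier of 7.7 kcal/mol for molecule A and 6.3 kcal/mol for the reverse step of molecule A. The step of molecule A ends 1.4 kcal/mol above where it began.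

Then I turn to molecule B. At the start the angle between the two ring planes of molecule B is about 85°, at the saddle point 14°, at the end about 85°. H14 sits on the ring carbon bonded to C16, and H12 sits on C12. In the flat form of molecule B C16 lines up with C12, and C18 with C19. At the saddle point H14···H12 of molecule B is down to 1.91 Å. The energies give a barrier of 22.8 kcal/mol for molecule B. Start and end of molecule B differ by 0.2 kcal/mol and count as level.

I set the two side by side. Molecule A passes over a barrier 15.1 kcal/mol lower than that of molecule B.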